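In `Cl[C:4](=[CH2:5])[CH:2]=[O:8].CO[C:7](OC)=[CH2:3]>>CO[C:7]1(OC)[CH2:5][C:4](Cl)=[CH:2][O:8][CH2:3]1`, the groups on the reacting atoms can be read straight from the labels. C4 carries a chlorine atom and stands between two neighbours: the methylene carbon C5, to which it is double-bonded, and the aldehyde carbon C2, which holds one hydrogen and is double-bonded to O8. The four atoms C5, C4, C2 and O8 thus make up an unbroken chain of alternating double and single bonds, with the chlorine on C4. In the other partner, C7 carries two methoxy groups and is double-bonded to the methylene carbon C3, which bears hydrogen alone.

The labels then say how the two molecules join. C5-C7 forms and O8-C3 forms, so the two ends of the chain are tied to the two ends of the other double bond. Inside the chain the double bonds shift by one place: C4-C2 rises to a double bond, while C5-C4 drops to a single bond and C2-O8 drops to a single bond. C7-C3 drops to a single bond in the same step. The product, `CO[C:7]1(OC)[CH2:3][O:8][CH:2]=[C:4](Cl)[CH2:5]1`, is a six-membered ring of five carbon atoms and one oxygen atom. Going round it from O8, the atoms are C3, C7, C5, C4 and C2. C3 stands between O8 and C7, so the two methoxy groups sit on the ring carbon next but one to O8. That carbon, C7, has a methylene group on either side, C3 and C5, and the one double bond of the ring lies between C4 and C2.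

No structure was relaxed in a solvent: each number there rests on single points at the gas-phase geometries and is set against the gas phase; energies are electronic, at B3LYP-D3(BJ)/def2-SVP, the barrier counted from the complex of the two partners; 0.5 kcal/mol or less counts as about the same. The step at issue is the one that makes C5-C7 and O8-C3. For this step the calculation gives a barrier of 35.4 kcal/mol in the gas phase. For acetonitrile, the conductor-like model raises the barrier by 0.3 kcal/mol; SMD raises it by 0.3 kcal/mol: both count as about the same as in the gas phase. For toluene, the conductor-like model raises the barrier by 0.1 kcal/mol; SMD raises it by 0.2 kcal/mol: both count as about the same as in the gas phase. Acetonitrile and toluene leave the barrier about where the other does, 0.2 kcal/mol apart, both in the conductor-like model. The chlorine stands on C4 on both sides of the arrow. By charge is meant the IAO charge. The labelled atoms as drawn are C2, C3, C4, C5, C7 and O8: at them C5-C7 and O8-C3 form, C4-C2 rises to a double bond, and C5-C4, C2-O8 and C7-C3 each drop to a single bond. Signs aside, the labelled atoms bear 0.34 e less charge at the transition state than at the reactant end of the path. Take 100 steps computed alike whose labelled atoms bear over 0.10 e less charge, signs aside, at the transition state: acetonitrile in the conductor-like model lowers the barrier in 31 of them, leaves it about the same in 35 and raises it in 34; this step is among the 35 with about the same barrier; in SMD acetonitrile leaves this step's barrier about the same.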